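`C[S@+:4]([CH2-:6])[CH2:7]/[CH:9]=[CH:3]/C1CCCC1`

Begin with the ring of five reacting atoms at the saddle point of this step, S4, C6, C3, C9 and C7, and keep the reaction as drawn in front of you: `C[S@+:4]([CH2-:6])[CH2:7]/[CH:9]=[CH:3]/C1CCCC1>>C[S:4][CH2:6][C@H:3](C1CCCC1)[CH:9]=[CH2:7]`. As drawn, from left to right, this step is a [2,3]-sigmatropic rearrangement of an allylic sulfonium or ammonium ylide.

What do you have on the left? You have a sulfur atom, S4, with a formal positive charge and three carbon substituents: a methyl group, the methylene carbon C6 and the allylic methylene carbon C7. C6 carries the formal negative charge, so the two formal charges sit on neighbouring atoms and the molecule as a whole is neutral. S4 is drawn as a stereocentre. C7 is joined to C9, and C9 is joined to C3 by a double bond, drawn E. C9 bears one hydrogen. C3 bears one hydrogen and a cyclopentyl group, a saturated ring of five carbons.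

Which bonds change? C3-C6 forms, and C7-S4 breaks. In the same step, C3-C9 drops to a single bond and C7-C9 rises to a double bond. C6-S4 is drawn as a single bond on both sides of the arrow. The methyl group on S4 and the cyclopentyl group on C3 are drawn unchanged.

And what do you have on the right? You have a neutral thioether, in which S4 bears the methyl group and C6 and carries no formal charge. The new carbon-carbon single bond links C6 to C3, which is now a stereocentre bearing hydrogen, the cyclopentyl group, C6 and C9. The new double bond ends in C7, a terminal methylene carbon.

B3LYP-D3(BJ)/def2-SVP, gas phase, for energies, geometries and harmonic frequencies alike; in this class one molecule passes through the saddle point, and both barriers count from the reactant at its lowest located minimum. Zero-point energy is what a molecule's vibrations keep at absolute zero; a barrier takes in its change from starting point to saddle point. The barrier goes from 1.2 kcal/mol in electronic energy to 0.6 kcal/mol with zero-point energy: by -0.6 kcal/mol. 31 reactions of the class are counted: their median correction is -0.8 kcal/mol, and four of five run from -1.2 kcal/mol to -0.5 kcal/mol. What to try on a further reaction of the class: take off 0.8 kcal/mol, allow a margin of 0.4 kcal/mol; at least four cases in five stayed inside that. For this reaction the median correction gives 0.4 kcal/mol, the computed barrier 0.6 kcal/mol: a gap of 0.2 kcal/mol, inside the margin.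

How often such an estimate holds was counted on some computed cases of the class; for further cases it may hold less often.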